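Question: for the step `CC[CH:6]=[C:9]=O.CC(C)(C)[CH:7]=[C:4]=O>>CC[C@H:6]1[C:9](=O)[C@H:7](C(C)(C)C)[C:4]1=O`, which bonds change between which atoms, and how high is its barrier?

On the left, `CC[CH:6]=[C:9]=O` carries an ethyl group and a hydrogen on C6, and `CC(C)(C)[CH:7]=[C:4]=O` carries a tert-butyl group and a hydrogen on C7. As drawn, from left to right, this step is a [2+2] cycloaddition of two ketenes to a cyclobutane-1,3-dione.

In the ethyl-bearing molecule a double bond joins C6 to C9, and C9 bears its oxygen through a second double bond. The tert-butyl-bearing molecule is built in the same way: a double bond joins C7 to C4, and C4 bears its oxygen through a second double bond. Each molecule therefore holds a chain of three atoms, carbon, carbon and oxygen, linked by two double bonds. The carbon attached to C6 is a methylene carbon that carries a methyl group. The carbon attached to C7 is a quaternary carbon that carries three methyl groups.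

Two carbon-carbon bonds form, each between a substituted carbon of one molecule and the carbonyl carbon of the other. C6-C4 forms between the ethyl-bearing carbon and the carbonyl carbon of the tert-butyl-bearing molecule. C9-C7 forms between the carbonyl carbon of the ethyl-bearing molecule and the tert-butyl-bearing carbon. C6-C9 drops to a single bond, and C7-C4 drops to a single bond.

New in `CC[C@H:6]1[C:9](=O)[C@H:7](C(C)(C)C)[C:4]1=O` is a ring of four carbons, in the order C6, C9, C7, C4. C9 and C4 are its two ketone carbons, and C6 and C7 are stereocentres, each bearing its own alkyl group and a hydrogen.

The geometries come from B3LYP-D3(BJ)/def2-SVP; the barriers, electronic energies in the gas phase, count from the separated molecules. Between B3LYP-D3(BJ)/def2-SVP and ωB97M-V/def2-TZVP this step's barrier moves by +4.0 kcal/mol: from 14.0 kcal/mol to 18.0 kcal/mol. Of its class 99 steps are computed alike: for them that move has a median of +4.6 kcal/mol, and eight of ten lie between +3.6 kcal/mol and +5.9 kcal/mol: this step lies inside that span. For a next step of this class computed alike: add the class's median to the barrier at B3LYP-D3(BJ)/def2-SVP and allow for 1.3 kcal/mol: so near the sum came to the barrier at ωB97M-V/def2-TZVP in eight of ten or more of these steps. On this step itself 14.0 kcal/mol with the median added gives 18.6 kcal/mol, 0.6 kcal/mol from the 18.0 kcal/mol at ωB97M-V/def2-TZVP: within that allowance.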